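`CC(C)(C)[C:5](=[CH2:6])[CH2:9][N:2]=[N+:1]=[N-:3]`

Drawn structures first. C5 carries the tert-butyl group and sits between two methylene ends, C6 and C9. C6 is double-bonded to C5, while C9 is single-bonded to C5 and holds the azide through N2. Neither C6 nor C9 bears anything but hydrogen beside those bonds. The chain N3, N1, N2, C9, C5, C6 runs through six atoms as drawn, with N3 and C6 at its two ends. The step as drawn: `CC(C)(C)[C:5](=[CH2:6])[CH2:9][N:2]=[N+:1]=[N-:3]>>CC(C)(C)[C:5]([CH2:6][N:3]=[N+:1]=[N-:2])=[CH2:9]`. The step drawn here, read from left to right, is a [3,3]-sigmatropic shift of an allylic azide (Winstein rearrangement). The molecules on the two sides of this step are the same, though atoms have changed places: the step is degenerate.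

Following the labels across the arrow, the N3-C6 bond forms and the N2-C9 bond breaks. C9-C5 rises to a double bond, and C5-C6 drops to a single bond. The tert-butyl group stays on C5 throughout.

One convention for these notes: by bond order is meant the Wiberg bond order in the IAO basis, by charge the IAO charge, at B3LYP-D3(BJ)/def2-SVP. Open questions now. How stretched are the two bonds at the saddle point? How far has each one come? Where between the two ends does the saddle point lie?

The optimised saddle point has N3-C6 at 2.07 Å and N2-C9 at 2.10 Å at the transition state. Its two reacting bonds carry an N3-C6 bond order of 0.39 and an N2-C9 bond order of 0.37. N3-C6 stands at 41% of its change in bond order, and N2-C9 stands at 61% of its change in bond order. On average the two forming and breaking bonds stand at 51% of their change in bond order, and the transition state is central.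

What about the allyl carbons and the azide nitrogens? The carbon frame has a C9-C5 bond order of 1.45 at the transition state and a C5-C6 bond order of 1.43. The azide has an N1-N3 bond order of 1.88 and an N2-N1 bond order of 1.91.

Does charge shift at the atoms of the new contact? The calculation places N3 with a charge of -0.20 e at the reactant end of the path and N3 with a charge of -0.30 e at the transition state. For the carbon partner it places C6 with a charge of -0.30 e at the reactant end of the path and C6 with a charge of -0.18 e at the transition state.

How many stages are there? The path has a single stage.

Now the energy, with this convention: the setting, unless another is named: electronic energy, ωB97M-V/def2-TZVP//B3LYP-D3(BJ)/def2-SVP, the gas phase, with a barrier measured from the reactant at its lowest located minimum. How high is the climb, and how much does it depend on the method? Level after level on the same structures (the saddle point and the minima on both sides, from B3LYP-D3(BJ)/def2-SVP), the barrier in electronic energy above the reactant at its lowest located minimum in the gas phase reads 24.8 kcal/mol at B3LYP-D3(BJ)/def2-SVP, 21.7 kcal/mol at B3LYP-D3(BJ)/6-31G(d), 27.4 kcal/mol at M06-2X/def2-TZVP, 28.3 kcal/mol at ωB97X-D/6-311+G(d,p) and 26.8 kcal/mol at ωB97M-V/def2-TZVP.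

What does a continuum around the molecule do to it? The barrier, counted from the reactant at its lowest located minimum, falls by 2.2 kcal/mol on the way from the gas phase into the SMD (solvation model based on density) continuum model of acetonitrile, at B3LYP-D3(BJ)/def2-SVP, in electronic energy.

Where does the step end? The path closes with a 0.0 kcal/mol reaction energy between the reactant and the product, each at its lowest located minimum, in electronic energy at ωB97M-V/def2-TZVP//B3LYP-D3(BJ)/def2-SVP in the gas phase.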